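`C[C:3]([CH3:5])=[CH:7]/[CH:4]=[N:8]/c1ccc(C(=O)C(F)(F)F)cc1`

The bonds to make and break are H5-N8 and H5-C5, in this reaction as drawn: `C[C:3]([CH3:5])=[CH:7]/[CH:4]=[N:8]/c1ccc(C(=O)C(F)(F)F)cc1>>C[C:3](=[CH2:5])/[CH:7]=[CH:4]\[NH:8]c1ccc(C(=O)C(F)(F)F)cc1`. As drawn, from left to right, this step is a [1,5] sigmatropic shift of hydrogen from a methyl group, cis to the imine carbon and facing the lone pair of nitrogen, to the nitrogen of a 1-azadiene, giving a dienamine. The reactant is an imine built on a five-atom chain that runs C5, C3, C7, C4, N8. C5 is a methyl carbon with three hydrogens, H5 among them. C3 bears no hydrogen: it carries C5, a second methyl group and the double bond to C7. C7 and C4 bear one hydrogen each, and they are joined by a single bond. C4 is joined to N8 by a double bond. N8 bears no hydrogen, and its other substituent is a benzene ring. On that ring, para to N8, stands a trifluoroacetyl group, a ketone carbonyl whose carbon carries a trifluoromethyl group. Across C4-N8, the benzene ring and C7 are drawn trans. H5 starts on C5 at one end of the chain and ends on N8 at the other end. Between those two atoms the drawn bonds alternate anew: C3-C7 drops to a single bond, C4-N8 drops to a single bond, C5-C3 rises to a double bond and C7-C4 rises to a double bond. In the product, C5 is a methylene end with two hydrogens, N8 is an amine nitrogen bearing the former H5, and C3 and N8 are drawn cis across C7-C4. One level throughout, B3LYP-D3(BJ)/def2-SVP, geometries and harmonic frequencies included; 298.15 K, an ideal gas at 1 atm; in this class one molecule passes through the saddle point; each barrier is taken from the reactant at its lowest located minimum. Zero-point energy, thermal enthalpy and entropy all change on the way up; the first two changes, and minus the temperature times the third, make the electronic barrier a free energy of activation. A barrier of 22.7 kcal/mol in free energy stands beside this step's electronic barrier of 24.5 kcal/mol: the correction is -1.8 kcal/mol. In the 193 steps counted for this class the median correction is -1.8 kcal/mol, four in five from -2.2 kcal/mol to -1.2 kcal/mol; this step's correction lies inside that range. Expect a further step's barrier in free energy to be its electronic barrier less 1.8 kcal/mol, with a margin of 0.6 kcal/mol, as in at least four of five counted steps of the class. Here: 22.7 kcal/mol with the median correction, 22.7 kcal/mol by the calculation: 0.0 kcal/mol apart, inside the margin.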